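Start with what sits on the atoms that will react, and keep your eye on the labels. In `C[C:4](=[O:2])/[CH:5]=[CH:3]/C(F)(F)F` the trifluoromethyl group stands on C3, while C4 carries a methyl group and the carbonyl oxygen O2. C5 links C3 to C4, so you can trace a chain O2, C4, C5, C3 with two double bonds in it. In `CO/[CH:7]=[CH:8]/C` the methoxy group stands on C7 and a methyl group on C8, and C7 and C8 are joined by the double bond.

Here is the step as drawn: `C[C:4](=[O:2])/[CH:5]=[CH:3]/C(F)(F)F.CO/[CH:7]=[CH:8]/C>>CO[C@H:7]1[O:2][C:4](C)=[CH:5][C@@H:3](C(F)(F)F)[C@@H:8]1C`

The step drawn here, read from left to right, is a hetero-Diels-Alder reaction of a heterodiene with an alkene. The donor group on the alkene sits under the heterodiene's two inner atoms, and the group on the alkene's other carbon points away from them.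

Which bonds are new? Two bonds form: C3-C8 and O2-C7.

What would you expect from these structures alone? Try it yourself, then compare your reasoning with a forecaster's. The forecaster reasoned that the trifluoromethyl group and the carbonyl would make C3 strongly electrophilic. It reasoned that the methoxy group would push density onto C8 and leave C7 able to carry positive charge. C8 should reach for C3 first, while O2 would be drawn toward C7 later. The forecaster expected a single stage with no intermediate, because the ring closure would have no barrier of its own. The forecaster pictured a central transition state, neither reactant-like nor product-like. The forecaster assumed that both molecules would be activated in complementary senses, and that this would keep the barrier down.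

Now to the calculation, and first to its conventions. For the energies, unless something else is named, barriers are counted from the complex of the two partners and given in electronic energy, in the gas phase, at B3LYP-D3(BJ)/def2-SVP. For the bonds, the charges are IAO charges and the bond orders are of Wiberg's kind, in the IAO basis.

Where does the transition state lie? The transition state comes at 41% of the stretch of the path in which the bonds change.

Look at C3-C8 and O2-C7 at that saddle point: once 41% of the stretch of the path in which the bonds change lies behind, the electronic energy at B3LYP-D3(BJ)/def2-SVP in the gas phase has come to 17.0 kcal/mol above the complex of the two partners; C3-C8 measures 1.99 Å (bond order 0.51), O2-C7 measures 2.39 Å (0.18).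

How high is the climb? The calculation gives a 21.0 kcal/mol barrier in electronic energy above the complex of the two partners at ωB97M-V/def2-TZVP//B3LYP-D3(BJ)/def2-SVP in the gas phase. The path itself carries a 17.0 kcal/mol barrier in electronic energy above the complex of the two partners at B3LYP-D3(BJ)/def2-SVP in the gas phase. The blind forecast of 15.0 kcal/mol for the barrier in electronic energy above the complex of the two partners at B3LYP-D3(BJ)/def2-SVP in the gas phase proved 2.0 kcal/mol too low, which counts as a hit.

How far have the bonds come at this point? The blind forecast that the transition state would be central does not hold: judged by how far the bond changes have come at the transition state, 35% on average (under 40% early, over 60% late), the transition state is early; the per cent of the stretch says where it lies on the way, which is another measure.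

Do the two new bonds change together or one after the other? The blind forecast that C3-C8 would change before O2-C7 along the path holds: along the path O2-C7 lags behind C3-C8. C3-C8 has made half of its change by 40% of the stretch of the path in which the bonds change, and O2-C7 has made half of its change by 69% of that stretch.

How many stages does the path have? The blind forecast that the path would run in one stage holds: the path has a single stage.

Turn once more to O2-C7 and C3-C8: once 76% of the stretch of the path in which the bonds change lies behind, the electronic energy at B3LYP-D3(BJ)/def2-SVP in the gas phase has come to 1.8 kcal/mol above the complex of the two partners; C3-C8 measures 1.60 Å (bond order 0.91), O2-C7 measures 1.95 Å (0.55).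

The path goes on beyond the point at 76% of that stretch: the energy there is still 30.5 kcal/mol above the minimum at the product end of the path. The step has a reaction energy of -28.7 kcal/mol in electronic energy between the minima at the two ends of the path at B3LYP-D3(BJ)/def2-SVP in the gas phase.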